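The bonds to make and break are in this drawn reaction: `[H]/[N:2]=[CH:1]/[CH:3]=[CH:6]\C.[CH4:5]>>C[CH:6](/[CH:3]=[CH:1]\[NH2:2])[CH3:5]`. The steps of one class all share one pattern of changing bonds between the same elements; in this step a carbon-carbon bond forms, a hydrogen-nitrogen bond forms, a carbon-hydrogen bond breaks, a carbon-carbon single bond becomes a double bond, a carbon-carbon double bond becomes a single bond and a carbon-nitrogen double bond becomes a single bond; the members are steps that start from two molecules, taken from a public data set and computed anew. Membership goes by the changing bonds and by which of them share an atom, not by what else the molecules bear; the largest member has 9 non-hydrogen atoms. C6-C5 forms, N2-H5 forms and C5-H5 breaks. One molecule is an open chain of five non-hydrogen atoms: N2 carries one hydrogen and is double-bonded to C1, C1 carries one hydrogen and is single-bonded to C3, C3 carries one hydrogen and is double-bonded to C6, and C6 carries one hydrogen and a methyl group. The other molecule is methane, with C5 as its carbon and H5 as the hydrogen that ends up on N2. Along the chain, N2-C1 drops to a single bond, C3-C1 rises to a double bond and C6-C3 drops to a single bond. At the saddle point N2, C1, C3, C6, C5 and H5 form a ring of six atoms. In the product C6 bears two methyl groups, C5 being one of them, and one hydrogen; C3 and C1 bear one hydrogen each on their new double bond; and N2 is an amino group with two hydrogens, the former H5 among them. B3LYP-D3(BJ)/def2-SVP, gas phase, for energies, geometries and harmonic frequencies alike; in this class two molecules meet at the saddle point, and both barriers count from the separated molecules. The energy that vibrations keep at absolute zero, the zero-point energy, differs between starting point and saddle point: that difference is added to the electronic barrier. This step's barrier: 48.2 kcal/mol in electronic energy, 47.5 kcal/mol with zero-point energy; the correction is -0.7 kcal/mol. 48 steps counted for the class: a median correction of -1.2 kcal/mol, four in five between -2.0 kcal/mol and -0.3 kcal/mol; this step's correction lies inside that range. With only the electronic barrier of a further step in hand: take off 1.2 kcal/mol, keep 0.9 kcal/mol as margin; at least four of five counted steps lay inside. Here: 47.0 kcal/mol with the median correction, 47.5 kcal/mol by the calculation: 0.5 kcal/mol apart, inside the margin.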